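The bonds to make and break in `[H]/[N:1]=[CH:9]/C.[H]/N=[N:6]/[CH3:4]>>[H]/N=[N:6]\[NH:1][CH:9](C)[CH3:4]`: C4-C9 forms, N6-N1 forms, N6-C4 breaks. What changes in this step is this: a carbon-carbon bond forms, a nitrogen-nitrogen bond forms, a carbon-nitrogen bond breaks and a carbon-nitrogen double bond becomes a single bond; the class of this step holds steps that start from two molecules, taken from a public data set and computed anew, that share one pattern of such changes with it. For the class it counts which bonds change and which of them share an atom, nothing else in the molecules; no member has more than 10 non-hydrogen atoms. The imine `[H]/[N:1]=[CH:9]/C` has one hydrogen on N1, a double bond from N1 to C9, and one hydrogen plus a methyl group on C9; as drawn, the hydrogen on N1 and that methyl group lie trans across the double bond. The other molecule, `[H]/N=[N:6]/[CH3:4]`, is methyldiazene: N6 carries the methyl group whose carbon is C4, and its double bond runs to an unlabelled nitrogen with one hydrogen, drawn trans to that methyl group. Both molecules are neutral and open-chain. At the saddle point the reacting atoms C4, C9, N1 and N6 form a ring of four atoms. C9-N1 drops to a single bond. New in the product `[H]/N=[N:6]\[NH:1][CH:9](C)[CH3:4]` is a chain of three nitrogens, with N6 in the middle. N6 now bears N1 where it bore the methyl group, N1 bears N6, C9 and one hydrogen, and C9 bears two methyl groups and one hydrogen, which makes an isopropyl group on N1. The hydrogen on the unlabelled nitrogen and N1 are drawn cis across the nitrogen-nitrogen double bond. Counted from the separated molecules: electronic energies, gas phase, geometries from B3LYP-D3(BJ)/def2-SVP throughout. This step's barrier is 74.2 kcal/mol at B3LYP/def2-SVP and 68.4 kcal/mol at B3LYP-D3(BJ)/def2-SVP: it moves by -5.8 kcal/mol. Among the 44 steps of its class computed alike the median move is -6.6 kcal/mol; between -7.7 kcal/mol and -5.5 kcal/mol lie eight of ten: this step lies inside that span. The barrier at B3LYP-D3(BJ)/def2-SVP of a next step computed alike is estimated by its barrier at B3LYP/def2-SVP with the class's median added, give or take 1.1 kcal/mol: the sum lay that near in eight of ten or more of the steps counted. With nothing added this step's barriers at B3LYP/def2-SVP and at B3LYP-D3(BJ)/def2-SVP lie 5.8 kcal/mol apart; once the median is added the distance is 0.8 kcal/mol (the sum: 67.6 kcal/mol): within the allowance. This step belongs to the 44 steps counted.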